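What could the forecaster see? Only the drawn structures, the list of bonds that change, and the level of theory. No length, no energy, no bond order. I start from the same place.

The reactant is `C=C[C@@H:9]([O:2][CH:7]=[CH2:5])[CH:4]=[CH2:8]`. The product is `C=C/[CH:9]=[CH:4]/[CH2:8][CH2:5][CH:7]=[O:2]`. O2 links C9 to the vinyl unit made of C7 and C5. C9 carries two vinyl groups, and one of them is C4 with C8. I count the reacting atoms: O2, C7, C5, C8, C4, C9. That makes a ring of six, and the transition state has the chair shape. C5-C8 forms. O2-C9 breaks. C7-O2 rises to a double bond, and so an aldehyde appears. C9-C4 rises to a double bond. C5-C7 drops to a single bond. C4-C8 drops to a single bond. The second vinyl group on C9 stays as it is and ends up next to the new double bond, so the product holds a conjugated diene.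

Now the forecast. The forecaster reasoned that this conjugation would develop partly at the transition state. It reasoned that this would stabilize C9 as the oxygen leaves, so the barrier should fall below that of the ether without the extra vinyl group. The forecaster thought the stabilization would sit on the breaking end, so the carbon-oxygen bond should be noticeably stretched while the new carbon-carbon bond should still be long. The forecaster expected the strong release of energy to pull the saddle point toward the reactant side, but it reasoned that the cleavage would already be about midway, so its guess was a central transition state.

I move on to the geometry. The saddle point at this level shows C5-C8 at 2.54 Å and O2-C9 at 1.95 Å at the transition state. For scale, the calculation gives O2-C9 measuring 1.43 Å at the reactant end of the path and C5-C8 measuring 1.54 Å at the product end of the path.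

How far has each bond come? A convention is needed here: charges are IAO charges and bond orders are Wiberg bond orders in the IAO basis, at B3LYP-D3(BJ)/def2-SVP. At this level, O2-C9 has made 56% of its change in bond order at the transition state, and C5-C8 has made 23% of its change in bond order. Also, on average the two forming and breaking bonds stand at 39% of their change in bond order. As for the sequence, along the path O2-C9 changes before C5-C8, and along the path the bonds change in one stage.

Now the height. The convention: energies are given in electronic energy at B3LYP-D3(BJ)/def2-TZVP//B3LYP-D3(BJ)/def2-SVP in the gas phase, unless something else is named, and a barrier is counted from the reactant at its lowest located minimum. The calculation gives a barrier of 20.9 kcal/mol. It also gives a reaction energy of -23.7 kcal/mol between the separate, relaxed molecules of the two sides at B3LYP-D3(BJ)/def2-TZVP. The choice of functional matters to the number: the same saddle point gives a barrier of 23.1 kcal/mol at B3LYP-D3(BJ)/def2-SVP, 30.5 kcal/mol at M06-2X/def2-TZVP, 26.6 kcal/mol at PBE0-D3(BJ)/def2-SVP, 31.0 kcal/mol at ωB97X-D/def2-SVP and 20.9 kcal/mol at B3LYP-D3(BJ)/def2-TZVP.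

Now I go through the guesses one at a time. On the breaking bond, the blind forecast of 1.98 Å for O2-C9 at the transition state came out 0.03 Å too long, which counts as a hit. On the forming bond, the forecast of 2.30 Å for C5-C8 came out 0.24 Å too short. On the energy, the blind forecast of 24.0 kcal/mol for the barrier in electronic energy above the reactant at its lowest located minimum at B3LYP-D3(BJ)/def2-TZVP//B3LYP-D3(BJ)/def2-SVP in the gas phase came out 3.1 kcal/mol too high. On the place of the saddle point along the path, the blind forecast that the transition state would be central does not hold: the saddle point is early.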